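`CO[CH2:5][C@H:9](C=O)[O:1][C:7](SC)=[S:2]>>CO/[CH:5]=[CH:9]/C=O.CS[C:7](=[O:1])[SH:2]`

`CC[CH2:5][C@@H:9](C=O)[O:1][C:7](SC)=[S:2]>>CC/[CH:5]=[CH:9]/C=O.CS[C:7](=[O:1])[SH:2]`

The two reactions shown share their class: either one, taken from left to right as drawn, is a Chugaev elimination.

Same in the methoxy member and the ethyl member: one molecule on the left-hand side, two on the right-hand side. On the left, C9 carries an aldehyde group, C5 and O1. O1 is bonded to C7, and C7 holds S2 as a thione sulfur plus a methylsulfanyl group. H5 sits on C5. On the right, one molecule is an unsaturated aldehyde built on C5 and C9. The other molecule is identical in both members: C7 with its methylsulfanyl group, O1 and S2, with the former H5 now on S2.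

New on the right: H5-S2. Gone: H5-C5 and C9-O1. C5-C9 is single on the left and double on the right, and O1-C7 is the same. C7-S2 is double on the left and single on the right.

The one change between the members: the methoxy member has a methoxy group on C5, bonded through its oxygen, and the ethyl member has an ethyl group on C5, bonded through its methylene carbon. On both sides that group sits directly on C5, an atom whose bonds change, and on the right C5 is one end of the new double bond.

Both reaction energies are defined alike: the difference between the separate, relaxed molecules of the two sides, with the left-hand side subtracted; gas phase and electronic energy are common to the four reaction energies; at neither level is a structure relaxed again: reactants and products stand as optimised at B3LYP-D3(BJ)/def2-SVP; lower means more negative or less positive, and a lower member is named only where the two differ by more than 1.0 kcal/mol.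

The methoxy member's reaction energy at B3LYP-D3(BJ)/def2-SVP amounts to -0.4 kcal/mol, the ethyl member's to 8.2 kcal/mol: a difference of 8.6 kcal/mol, and the methoxy member lies lower.

For the reaction energy at B3LYP-D3(BJ)/def2-TZVP the calculation returns -6.2 kcal/mol for the methoxy member and 2.1 kcal/mol for the ethyl member; the difference comes to 8.3 kcal/mol, and the lower value belongs to the methoxy member.

The difference, the ethyl member's reaction energy less the methoxy member's, is what a formal exchange would cost or give: the ethyl member's reaction forwards together with the methoxy member's backwards.

On going from B3LYP-D3(BJ)/def2-SVP to B3LYP-D3(BJ)/def2-TZVP the reaction energy of the methoxy member shifts by -5.8 kcal/mol, the one of the ethyl member by -6.1 kcal/mol; that takes the difference from +8.6 kcal/mol to +8.3 kcal/mol: a change of 0.3 kcal/mol.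

In this class, where 124 pairs of 141 reactions are counted, a pair's difference changes by a median of 0.5 kcal/mol, against 5.9 kcal/mol for a reaction energy alone, both as sizes; in eight pairs out of ten the change is 1.1 kcal/mol or less; a lower member can be named at B3LYP-D3(BJ)/def2-SVP in 96 pairs: at B3LYP-D3(BJ)/def2-TZVP the same member is lower in 89, the other in none, and the call is too close in 7; the pairs counted for the class include this pair.

For a pair of the class that was not counted, the difference at B3LYP-D3(BJ)/def2-TZVP can be put equal to the one at B3LYP-D3(BJ)/def2-SVP, a rule that is off by 1.1 kcal/mol or less eight times out of ten; the lower member stays the lower in 89 of 96 pairs that can be ranked; for a single reaction energy the median shift is 5.9 kcal/mol: at least twice a difference's 0.5 kcal/mol; the accuracy of either level is not what these counts test.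

This pair: a change of 0.3 kcal/mol in the difference, within the 1.1 kcal/mol that covers eight pairs in ten; at B3LYP-D3(BJ)/def2-SVP as at B3LYP-D3(BJ)/def2-TZVP, the lower reaction energy belongs to the methoxy member.

How often such an estimate holds was counted on some computed cases of the class; for further cases it may hold less often.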